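How do I think through this step, `N(c1c(cc(N2C(=O)c3ccccc3C2=O)c([c:9]1)C)C)(C(c1c(C)cco1)=O)C[CH:7]=[CH2:4]>>[C@@H:7]1([CH2:4])CN(C(c2occc2C)=O)c2c(C)cc(c(C)[c:9]21)N1C(c2c(cccc2)C1=O)=O`?

Begin with the bonds, reading the labels. C7-C9 forms. C4-C7 becomes a single bond. As drawn, the step is a five-membered ring closure by an aryl radical on an allyl group.

Now look at what sits around those atoms. C9 is a carbon of the benzene ring with no hydrogen drawn on it, and it carries the unpaired electron. One ring neighbour of C9 bears the amide nitrogen, and the other bears a methyl group. C7 bears one hydrogen and is bonded to C4 and to the methylene group on that nitrogen. C4 is the terminal methylene carbon. The amide carbonyl links the same nitrogen to a methylfuran ring, and a phthalimide group stands opposite the amide nitrogen on the benzene ring. In the drawn product, C4 is a methylene end with the unpaired electron, attached to C7.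

Now the questions. How close do C7 and C9 come at the transition state? How much has C4-C7 stretched there? How large is the barrier, and where does the step finish?

Take the geometry. In the reactant, the allyl double bond shows C4-C7 at 1.32 Å at the path's start. The transition state has C7-C9 of length 2.29 Å in the transition structure, next to C4-C7 at 1.35 Å in the transition state. The product has C7-C9 measuring 1.52 Å at the product end of the path, along with C4-C7 of length 1.48 Å at the product end.

One convention comes next: the measure is gas-phase free energy (1 atm, 298 K, low modes treated after Grimme), from the path's first minimum. Energies and coordinates were computed with the neural network potential OrbMol v2. For this step, the calculation arrives at a barrier that comes to 4.2 kcal/mol. The reaction as a whole comes out with a reaction energy that comes to -31.3 kcal/mol from the first minimum to the last. The path began from a single initial conformer. The potential imitates ωB97M-V with def2-TZVPD.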